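In `F[C:5]([CH:8]=[CH2:4])=[CH2:7].O=C[C:6](Cl)=[CH2:3]>>O=C[C@@:6]1(Cl)[CH2:4][CH:8]=[C:5](F)[CH2:7][CH2:3]1` the new bonds C4-C6 and C7-C3 form, two carbon-carbon bonds between the two molecules, and no bond breaks outright. One molecule is an open-chain diene, its four carbons running C4, C8, C5, C7, with methylene ends at C4 and C7; the inner carbon C5 bears a fluorine atom and the inner carbon C8 a hydrogen atom. The other molecule is an alkene with an aldehyde group: its methylene end is C3, and its other alkene carbon, C6, bears a chlorine atom and the formyl group. Within the diene chain, C4-C8 drops to a single bond, C5-C7 drops to a single bond, and C8-C5 rises to a double bond; in the alkene, C6-C3 drops to a single bond. The reacting atoms form a ring of six atoms at the transition state, which is endo with the formyl group as the reference group and s-cis at the carbonyl group on C6. The product has one new six-membered ring, in which C5 carries fluorine on the ring double bond to C8, C4, C7 and C3 are methylene groups, and C6 bears chlorine and the formyl group beside its two ring bonds. For this reaction's class there is a card (the numbers of one class's reactions, counted together), made from 42 reactions that we computed ourselves; as drawn, each is a Diels-Alder reaction; they all pair a 2-substituted open-chain diene with a 1,1-disubstituted alkene; the card takes, of each reaction, the path that puts the dienophile's carbonyl, cyano or nitro group endo (under the diene, towards its two inner carbons) and places the carbon that bears it 1,4 to the diene's substituted carbon on the new ring. At ωB97M-V/def2-TZVP//B3LYP-D3(BJ)/def2-SVP in the gas phase, all energies are electronic; a barrier counts from the separated molecules. The card's median barrier is 16.1 kcal/mol, and eight of ten of its barriers lie between 12.9 kcal/mol and 18.7 kcal/mol. The card's test on itself: each member is left out in turn and given the median of the others; the mean absolute error is 1.8 kcal/mol, and 60% of the estimates lie within two kcal/mol. For this reaction, left out of the count, the card says 16.1 kcal/mol. For this reaction the calculation gives a barrier of 16.2 kcal/mol. That lies inside the span of the card's middle eight tenths. Estimate and calculation lie 0.1 kcal/mol apart, the estimate too low; on the mean the card errs by 1.8 kcal/mol, so this miss is the smaller. At the saddle point, for C4-C6 eight of ten of the card's reactions have 2.52 Å to 2.87 Å, the card estimates 2.69 Å, and the calculation gives 2.73 Å; for C7-C3 eight of ten of the card's reactions have 1.97 Å to 2.08 Å, the card estimates 2.02 Å, and the calculation gives 2.01 Å. Which of the two forming bonds is the longer, the estimate has right: C4-C6.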